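`CC[N+:8](=[CH2:9])[O-:4].C[C:3]#[C:6]C(F)F`

The ring in which the bonds change holds five atoms: C9, N8, O4, C3 and C6. Three of them come from one reactant and two from the other, and the reaction as drawn shows which: `CC[N+:8](=[CH2:9])[O-:4].C[C:3]#[C:6]C(F)F>>CC[N:8]1[CH2:9][C:6](C(F)F)=[C:3](C)[O:4]1`. As drawn, from left to right, this step is a 1,3-dipolar cycloaddition of a nitrone to an alkyne.

In the nitrone `[CH2:9]=[N+:8]([O-:4])CC`, N8 carries an ethyl group and a formal positive charge, O4 carries a formal negative charge and is singly bonded to N8, and C9 is a methylene end doubly bonded to N8. The chain C9, N8, O4 is the three-atom part of the ring, with C9 and O4 at its two ends. In the alkyne `C[C:3]#[C:6]C(F)F`, C3 and C6 are joined by a triple bond; C3 bears a methyl group and C6 a difluoromethyl group. The two carbons of the triple bond bear different groups. The drawing joins C9 to C6 and O4 to C3. Two bonds form: C9-C6 and O4-C3. In the same step, C9-N8 drops to a single bond, and C6-C3, triple on the left of the arrow, stands double on the right. N8-O4 is drawn single on both sides. The product `CC[N:8]1[CH2:9][C:6](C(F)F)=[C:3](C)[O:4]1` is a neutral five-membered ring of one nitrogen, one oxygen and three carbons, with the ethyl group on N8, the difluoromethyl group on C6 and the methyl group on C3.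

For the energies, what follows is electronic energy at B3LYP-D3(BJ)/def2-SVP in the gas phase wherever nothing else is named, with each barrier counted from the complex of the two partners. For the bonds, the bond orders are of Wiberg's kind, in the IAO basis. The path has a single stage. The pairs to watch are C9 with C6 and O4 with C3: at 2% of the stretch of the path in which the bonds change the electronic energy at B3LYP-D3(BJ)/def2-SVP in the gas phase is 6.8 kcal/mol above the complex of the two partners, with C9-C6 at 2.74 Å (bond order 0.05), O4-C3 at 2.53 Å (0.06).

Where does the transition state lie? The transition state comes at 44% of the stretch of the path in which the bonds change. How high does it stand? The climb comes out as a 14.7 kcal/mol barrier in electronic energy above the complex of the two partners at B3LYP-D3(BJ)/def2-SVP in the gas phase, with a 16.4 kcal/mol barrier in electronic energy above the complex of the two partners at ωB97M-V/def2-TZVP//B3LYP-D3(BJ)/def2-SVP in the gas phase beside it. How far have the two forming bonds come at that point? The two forming bonds have made 31% of their change in bond order at the transition state, on average: by that measure (under 40% early, over 60% late) it is early; where it lies on the way, in per cent of the stretch, is another measure.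

Again the atoms to watch are C9, C6, O4 and C3: at 99% of the stretch of the path in which the bonds change the electronic energy at B3LYP-D3(BJ)/def2-SVP in the gas phase is 29.1 kcal/mol below the complex of the two partners, with C9-C6 at 1.57 Å (bond order 0.95), O4-C3 at 1.44 Å (0.99). At 99% of that stretch the path is not yet at its end: the energy there lies 14.1 kcal/mol above the minimum at the product end of the path. The step carries a reaction energy in electronic energy between the minima at the two ends of the path at B3LYP-D3(BJ)/def2-SVP in the gas phase that comes to -43.2 kcal/mol.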